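What does the calculation say about the barrier of this step, `O=C1CC[N+:1](=[CH2:9])[N-:8]1.Brc1ccc([C:7]#[CH:6])cc1>>O=C1CC[N:1]2[CH2:9][C:7](c3ccc(Br)cc3)=[CH:6][N:8]12`, and what can I take from it for the next step of its kind?

Two bonds have to be made, C9-C7 and N8-C6, while C9-N1 drops to a single bond and the triple bond C7-C6 becomes a double bond. The step drawn here, read from left to right, is a 1,3-dipolar cycloaddition of an azomethine imine to an alkyne.

Start with the first molecule on the left. Its five-membered ring holds N1, N8, a carbonyl carbon bonded to N8, and two methylene carbons that link the carbonyl carbon to N1. N1 carries the formal positive charge and, outside the ring, a double bond to C9, a methylene end with two hydrogens. N8 carries the formal negative charge. C9 and N8, the atoms on either side of N1, take up the new bonds.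

The second molecule is a terminal alkyne: C6 bears one hydrogen, and C7 bears a phenyl ring with a bromine atom para to C7.

The product has a new five-membered ring of N1, C9, C7, C6 and N8, fused to the old ring along the bond between the two nitrogens. C9 is now a ring methylene between N1 and C7, and the ring double bond joins C7, with its aryl group, to C6, with its hydrogen. N1 and N8 are neutral as drawn, each bonded to three ring atoms.

On geometries from B3LYP-D3(BJ)/def2-SVP throughout: electronic energies in the gas phase, with barriers from the separated molecules. Between B3LYP-D3(BJ)/def2-SVP and B3LYP-D3(BJ)/def2-TZVP this step's barrier moves by +4.2 kcal/mol: from 6.7 kcal/mol to 10.9 kcal/mol. Among the 392 steps of its class computed alike the median move is +4.2 kcal/mol; between +3.2 kcal/mol and +5.2 kcal/mol lie eight of ten: this step lies inside that span. For a next step of this class computed alike: add the class's median to the barrier at B3LYP-D3(BJ)/def2-SVP and allow for 1.0 kcal/mol: in eight of ten or more of these steps the sum lay that near the barrier at B3LYP-D3(BJ)/def2-TZVP. Left as they are, this step's two barriers are 4.2 kcal/mol apart; after the median is added the sum, 10.9 kcal/mol, stands 0.0 kcal/mol away, within the allowance. This step belongs to the 392 steps counted.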